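The question: how high is the barrier of the step `CO/[CH:11]=[C:10](C)/[CH:9]=[CH:5]\[CH:2]=[CH:1]/[CH3:4]>>CO[CH2:11]/[C:10](C)=[CH:9]\[CH:5]=[CH:2]/[CH:1]=[CH2:4]`, and where does H4 stand at its transition state?

The forecaster could see the two structures, the bonds that change, the level of theory and the medium, and it could see no number of the calculation. In the drawing, C4 is the methyl carbon at one end of a chain of seven carbons. C11 stands at the other end and bears the methoxy group, and C10 bears a methyl group. H4 leaves C4 and arrives at C11: the H4-C4 bond breaks and the H4-C11 bond forms. In the same step C4-C1, C2-C5 and C9-C10 each rise to a double bond, while C1-C2, C5-C9 and C10-C11 each drop to a single bond.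

The step drawn here, read from left to right, is a [1,7]-sigmatropic hydrogen shift.

The forecaster pictured the chain coiled into a helix, with H4 bridging the two ends from opposite faces. It expected that coil to cost energy, so the barrier should not be small. It reasoned that a cyclic delocalised transition state would keep the barrier well below the cost of a homolysis. The forecaster argued that the product would lose the conjugation reaching the oxygen and would gain a less substituted terminal alkene. That change was thought to push the transition state slightly toward the product side. The forecaster judged that the symmetric frame of the shift would govern the geometry, and that H4 should sit nearly midway. It expected H4-C11 to be only a little shorter than H4-C4, and it expected both partial bonds to be of comparable length. The forecaster concluded that the transition state would be central, and that the small shift in position would not make it late.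

For the calculation, what follows is electronic energy at ωB97M-V/def2-TZVP on geometries from B3LYP-D3(BJ)/def2-SVP in the gas phase wherever nothing else is named, with each barrier counted from the reactant at its lowest located minimum. The step drawn comes out with a barrier of 28.7 kcal/mol in electronic energy above the reactant at its lowest located minimum at ωB97M-V/def2-TZVP//B3LYP-D3(BJ)/def2-SVP in the gas phase. The blind forecast of 22.0 kcal/mol for the barrier in electronic energy above the reactant at its lowest located minimum at ωB97M-V/def2-TZVP//B3LYP-D3(BJ)/def2-SVP in the gas phase was 6.7 kcal/mol too low. Between its two ends the step has a reaction energy in electronic energy between the separate, relaxed molecules of the two sides at ωB97M-V/def2-TZVP//B3LYP-D3(BJ)/def2-SVP in the gas phase that comes to 2.4 kcal/mol.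

Now the geometry of the moving hydrogen. On its methyl carbon the optimised structure has H4-C4 at 1.11 Å at the reactant end of the path. The saddle point has H4-C4 at 1.40 Å at the transition state. The forecast of 1.42 Å for H4-C4 was 0.02 Å too long, which counts as a hit. On the receiving side the saddle point shows H4-C11 at 1.35 Å. The forecast of 1.38 Å for H4-C11 was 0.03 Å too long, which counts as a hit. The finished bond has H4-C11 at 1.12 Å at the product end of the path. Side by side, H4-C4 at the transition state, 1.40 Å, is longer than H4-C11, 1.35 Å.

Next come the electrons. Bond orders are Wiberg bond orders in the IAO basis and charges are IAO charges, at B3LYP-D3(BJ)/def2-SVP. The moving hydrogen shows a charge of 0.14 e on H4 at the reactant end of the path and a charge of 0.13 e on H4 at the transition state. The carbon it leaves shows a charge of -0.39 e on C4 at the reactant end of the path and a charge of -0.33 e on C4 at the transition state, and the carbon it reaches shows a charge of 0.05 e on C11 at the reactant end of the path and a charge of 0.01 e on C11 at the transition state.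

Along the chain, the saddle point has a C4-C1 bond order of 1.38, a C2-C5 bond order of 1.43 and a C9-C10 bond order of 1.45. The neighbouring bonds carry a C1-C2 bond order of 1.43, a C5-C9 bond order of 1.40 and a C10-C11 bond order of 1.26. The two bonds to hydrogen carry an H4-C11 bond order of 0.47 and an H4-C4 bond order of 0.43. H4-C11 has made 52% of its change in bond order, and H4-C4 has made 55% of its change in bond order. On average the two forming and breaking bonds stand at 53% of their change in bond order, with a synchronicity of 0.97 at the transition state. H4-C4 and H4-C11 are about equally far along at the transition state, and along the path the bonds change in one stage. As to the look of the saddle point, the blind forecast that the transition state would be central holds: the transition state is central.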